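`[CH:8]#[N+:3][NH-:2].COC(=O)C[C:4]#[CH:5]>>COC(=O)C[c:4]1[cH:8][n:3][nH:2][cH:5]1`

`[CH:8]#[N+:3][NH-:2].Fc1c(F)c(F)c([C:4]#[CH:5])c(F)c1F>>Fc1c(F)c(F)c(-[c:4]2[cH:8][n:3][nH:2][cH:5]2)c(F)c1F`

Each of the two reactions drawn here, read from left to right, is a 1,3-dipolar cycloaddition of a nitrile imine to an alkyne.

Both reactions share one partner, the nitrile imine `[CH:8]#[N+:3][NH-:2]`, a chain of three heavy atoms. Its C8 carries one hydrogen and is triply bonded to N3, and N3 is singly bonded to N2, which also carries one hydrogen. As drawn, N3 bears a formal positive charge and N2 a formal negative charge. The second partner in each reaction is a terminal alkyne with the triple bond C4-C5, and its end atom C5 carries one hydrogen. In the (methoxycarbonyl)methyl member and the pentafluorophenyl member alike, two bonds form: C8-C4 and N2-C5. No bond is drawn as breaking. C8-N3 and C4-C5 are triple bonds in the reactants and ring bonds in the product. The one group that is changed stands on C4, an atom of the new bond C8-C4. In the (methoxycarbonyl)methyl member, C4 carries a methylene carbon joined to the carbonyl carbon of a methyl ester. In the pentafluorophenyl member, C4 is joined directly to a benzene ring with fluorine on each of its five remaining ring carbons. Each product is a pyrazole, a ring of five atoms: C4, C8, N3, N2 and C5. Hydrogen stands on C8, N2 and C5, and the changed group stands on C4, the ring carbon bonded to both C8 and C5.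

Two barriers that lie 1.0 kcal/mol or less apart count as too close to call; both members' barriers are counted from the separated molecules; no structure is optimised anew in the solvent model: the geometries are the gas-phase ones; all barriers here are electronic energies from one level, B3LYP-D3(BJ)/def2-SVP. For the (methoxycarbonyl)methyl member the barrier in the gas phase is 5.5 kcal/mol, for the pentafluorophenyl member it is 5.2 kcal/mol, a gap of 0.3 kcal/mol: too close to call. In a conductor-like polarizable continuum model of acetonitrile the calculation gives 9.3 kcal/mol for the (methoxycarbonyl)methyl member and 7.4 kcal/mol for the pentafluorophenyl member: the pentafluorophenyl member has the lower barrier, by 1.9 kcal/mol. The barriers move by +3.8 kcal/mol for the (methoxycarbonyl)methyl member and by +2.2 kcal/mol for the pentafluorophenyl member between the gas phase and the conductor-like model of acetonitrile; taken as the pentafluorophenyl member's barrier less the (methoxycarbonyl)methyl member's, the gap is -0.3 kcal/mol in the gas phase and -1.9 kcal/mol in the conductor-like model of acetonitrile, a move of 1.6 kcal/mol. Over 107 counted pairs, made of 111 reactions of this class, by size, the median move is 2.2 kcal/mol for a barrier and 0.3 kcal/mol for a gap, and eight gaps of ten move by 0.8 kcal/mol or less; where the gap is called in the gas phase, in 50 pairs, the order holds in the conductor-like model of acetonitrile in 43, turns in none and is too close to call in 7; this pair is one of those counted. For a further pair of this class, what the gap is in the gas phase serves as the estimate in the conductor-like model of acetonitrile, and eight of ten stay within 0.8 kcal/mol of that; against a gap's 0.3 kcal/mol, a barrier's own median move is 2.2 kcal/mol: twice as much or more; the 0.8 kcal/mol comes from the spread of the gaps' moves and says nothing of the error of the continuum model. The gap of this pair moves by 1.6 kcal/mol, which lies beyond the 0.8 kcal/mol that covers eight cases of ten; and an order that cannot be called in the gas phase is called in the conductor-like model of acetonitrile: the lower barrier is the pentafluorophenyl member's.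

How often such an estimate holds was counted on some computed cases of the class; for further cases it may hold less often.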